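Question: for the addition of `[CH2:2]=[CH2:1]` to `[CH2:3]=[CH:9][C:5]1=[CH:6]CCC1`, which bonds change, and what barrier does each level of theory give on one set of optimised structures?

The bonds change in a ring of six reacting atoms at the saddle point, made up of C1, C2, C3, C9, C5 and C6. Four of these atoms belong to `C1C[C:5]([CH:9]=[CH2:3])=[CH:6]C1`: the vinyl carbons C3 and C9, and the two alkene carbons C5 and C6 of the carbocycle. The other two are the carbons of `[CH2:2]=[CH2:1]`. Two bonds form, C3-C2 and C6-C1. C3-C9 drops to a single bond, C5-C6 drops to a single bond, and C2-C1 drops to a single bond. C9-C5 rises to a double bond. The product is `C1C[C:5]2=[CH:9][CH2:3][CH2:2][CH2:1][C@H:6]2C1`, a bicycle in which C5 and C6 are shared by both rings.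

The saddle point and the minima on both sides were optimised at B3LYP-D3(BJ)/def2-SVP, and every other level is a single point on those structures. As for the convention, what follows is electronic energy at B3LYP-D3(BJ)/def2-SVP in the gas phase wherever nothing else is named, with each barrier counted from the separated molecules.

How high is the barrier at the geometry's own level, and what does each of the other levels make of it? In answer, keeping the structures of the saddle point and of the minima on both sides as B3LYP-D3(BJ)/def2-SVP gave them, the barrier in electronic energy above the separated molecules in the gas phase is 15.6 kcal/mol at B3LYP-D3(BJ)/def2-SVP, 23.4 kcal/mol at B3LYP/def2-SVP, 18.9 kcal/mol at B3LYP-D3(BJ)/def2-TZVP, 19.4 kcal/mol at M06-2X/6-311+G(d,p), 20.7 kcal/mol at M06-2X/def2-TZVP and 16.0 kcal/mol at PBE0-D3(BJ)/def2-TZVP.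

What does the same reaction release at these levels? The optimisation level yields a -45.9 kcal/mol reaction energy in electronic energy between the separate, relaxed molecules of the two sides at B3LYP-D3(BJ)/def2-SVP in the gas phase. Leaving out the dispersion term, one finds a -39.6 kcal/mol reaction energy in electronic energy between the separate, relaxed molecules of the two sides at B3LYP/def2-SVP//B3LYP-D3(BJ)/def2-SVP in the gas phase. Next comes a -38.1 kcal/mol reaction energy in electronic energy between the separate, relaxed molecules of the two sides at B3LYP-D3(BJ)/def2-TZVP//B3LYP-D3(BJ)/def2-SVP in the gas phase. Then there is a -45.7 kcal/mol reaction energy in electronic energy between the separate, relaxed molecules of the two sides at M06-2X/6-311+G(d,p)//B3LYP-D3(BJ)/def2-SVP in the gas phase.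

How far does each barrier stand from that of the geometry's own level? For the dispersion term, at B3LYP-D3(BJ)/def2-SVP, in electronic energy, the D3(BJ) dispersion term lowers the barrier, counted from the separated molecules, by 7.8 kcal/mol. In electronic energy in the gas phase, the change from B3LYP-D3(BJ)/def2-SVP to B3LYP-D3(BJ)/def2-TZVP//B3LYP-D3(BJ)/def2-SVP raises the barrier, counted from the separated molecules, by 3.3 kcal/mol. In electronic energy in the gas phase, the change from B3LYP-D3(BJ)/def2-SVP to M06-2X/6-311+G(d,p)//B3LYP-D3(BJ)/def2-SVP raises the barrier, counted from the separated molecules, by 3.8 kcal/mol. In electronic energy in the gas phase, the change from B3LYP-D3(BJ)/def2-SVP to M06-2X/def2-TZVP//B3LYP-D3(BJ)/def2-SVP raises the barrier, counted from the separated molecules, by 5.1 kcal/mol. In electronic energy in the gas phase, the change from B3LYP-D3(BJ)/def2-SVP to PBE0-D3(BJ)/def2-TZVP//B3LYP-D3(BJ)/def2-SVP moves the barrier, counted from the separated molecules, by 0.4 kcal/mol, which counts as about the same.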